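`O=C1CC[N+:4](=[CH2:2])[N-:5]1.CCO[C:3]#[CH:7]>>CCO[C:3]1=[CH:7][CH2:2][N:4]2CCC(=O)[N:5]21`

`O=C1CC[N+:4](=[CH2:2])[N-:5]1.COC[C:3]#[CH:7]>>COC[C:3]1=[CH:7][CH2:2][N:4]2CCC(=O)[N:5]21`

The pair shown is made of two reactions of a single class: each time, from left to right as drawn, a 1,3-dipolar cycloaddition of an azomethine imine to an alkyne.

The single change between the ethoxy member and the methoxymethyl member is the group on C3: an ethoxy group in the one, a methoxymethyl group in the other. On the left-hand side of each reaction stand two separate molecules. One is the same in both members: a five-membered ring holding a carbonyl group and two nitrogens, with a methylene end, C2, joined by a double bond to N4. N4 carries a positive charge, and its ring neighbour N5 a negative one. The other molecule is a terminal alkyne, with the hydrogen on C7 and the varied group on C3. On the right-hand side stands one molecule with no formal charges. It has two bonds that the left-hand side lacks, C2-C7 and N5-C3, and these close a new five-membered ring of C2, C7, C3, N5 and N4. C2-N4 drops to a single bond, and C7-C3 drops from a triple bond to a double bond. The varied group sits on C3, an atom whose bonds change, on both sides. In the ethoxy member its oxygen is bonded directly to C3; in the methoxymethyl member a methylene carbon stands between C3 and the oxygen.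

The four numbers rest on the structures optimised at B3LYP-D3(BJ)/def2-SVP, on which the harmonic frequencies are computed at the same level; only the kind of energy changes; level and medium stay B3LYP-D3(BJ)/def2-SVP and the gas phase; two reaction energies within 1.0 kcal/mol of each other are too close to call; otherwise the more negative one is named as the lower; right-hand side less left-hand side, taken between the separate, relaxed molecules of the two sides: that is either member's reaction energy; each free energy is that of ideal gases at 1 atm and 298.15 K; a product that is one molecule has less free motion than the two reactants had, and only the free energy counts that loss of entropy.

Taken in electronic energy, the reaction energy is -67.6 kcal/mol in the ethoxy member's case and -63.4 kcal/mol in the methoxymethyl member's; the difference comes to 4.2 kcal/mol, and the lower value belongs to the ethoxy member.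

In free energy the ethoxy member shows a reaction energy of -48.8 kcal/mol, the methoxymethyl member one of -44.8 kcal/mol, so that the ethoxy member lies 4.0 kcal/mol lower.

Run the methoxymethyl member's reaction forwards and the ethoxy member's backwards, on paper: the energy of that exchange is the methoxymethyl member's reaction energy less the ethoxy member's.

The shifts from electronic energy to free energy are +18.8 kcal/mol (the ethoxy member) and +18.6 kcal/mol (the methoxymethyl member); the difference reads +4.2 kcal/mol in electronic energy and +4.0 kcal/mol in free energy and so changes by 0.2 kcal/mol.

For this class the count runs over 263 pairs, which draw on 257 reactions: a pair's difference changes by a median of 0.5 kcal/mol, against 18.0 kcal/mol for a reaction energy alone, both as sizes; in eight pairs out of ten the change is 1.0 kcal/mol or less; 197 pairs can be ranked in electronic energy, and in free energy the ranking is unchanged in 194, reversed in none and lost, as too close, in 3; this pair is one of the pairs counted for the class.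

If a further pair from the class is to be judged, carry the difference in electronic energy over unchanged; eight times out of ten the difference in free energy lies within 1.0 kcal/mol of that; the ranking is kept in 194 of 197 ranked pairs; one reaction energy alone shifts by 18.0 kcal/mol in the median, at least double the 0.5 kcal/mol of a difference; what is measured is the change of the kind of energy, not the error of the harmonic treatment.

Held against that rule, this pair's difference changes by 0.2 kcal/mol, within the rule's 1.0 kcal/mol; the ethoxy member stays the lower member, in electronic energy and in free energy.

How often such an estimate holds was counted on some computed cases of the class; for further cases it may hold less often.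

With the geometries unchanged, a better level, ωB97M-V/def2-TZVP, gives electronic reaction energies of -65.9 kcal/mol for the ethoxy member and -60.5 kcal/mol for the methoxymethyl member.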